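The question is what "the barrier" of the step `CC(C)[C:7]1=[CH:8][C:1](=O)[C:5]1(C)C>>CC(C)[C:7]([CH:8]=[C:1]=O)=[C:5](C)C` amounts to, and how many correct numbers that one phrase covers.

The reactant is drawn with a four-membered ring. On the ring, C1 carries the carbonyl oxygen, C5 carries two methyl groups, C7 carries the isopropyl group and C8 carries a hydrogen, with C7 and C8 joined by the ring double bond. The carbonyl carbon C1 is therefore bonded directly to the fully substituted carbon C5. As drawn, C1-C5 breaks. C1-C8 rises to a double bond, and C7-C5 rises to a double bond. C8-C7 drops to a single bond. The open chain of the product ends in C1 and its oxygen, and C5 keeps both methyl groups.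

The step drawn here, read from left to right, is an electrocyclic ring opening of a cyclobutenone to a vinylketene.

How high does the saddle point stand above the reactant? What happens to that height when the kind of energy changes? What happens when the geometries stay fixed and the level changes? And what does a continuum medium do to it?

Unless the sentence names something else, read every energy as electronic energy at ωB97M-V/def2-TZVP on geometries from B3LYP-D3(BJ)/def2-SVP in the gas phase and every barrier as measured from the reactant at its lowest located minimum. On this footing the calculation arrives at a barrier that comes to 32.4 kcal/mol above the reactant at its lowest located minimum, in electronic energy at ωB97M-V/def2-TZVP//B3LYP-D3(BJ)/def2-SVP in the gas phase.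

The bare electronic energy is the starting kind, and the vibrational correction comes next: the step then shows a barrier that comes to 30.7 kcal/mol above the reactant at its lowest located minimum, in electronic energy with zero-point energy at ωB97M-V/def2-TZVP//B3LYP-D3(BJ)/def2-SVP in the gas phase. Thermal terms enter with a barrier that comes to 30.7 kcal/mol above the reactant at its lowest located minimum, in enthalpy at ωB97M-V/def2-TZVP//B3LYP-D3(BJ)/def2-SVP in the gas phase. The next kind brings a barrier that comes to 30.5 kcal/mol above the reactant at its lowest located minimum, in free energy (harmonic, 1 atm) at ωB97M-V/def2-TZVP//B3LYP-D3(BJ)/def2-SVP in the gas phase. A separate treatment of the soft vibrations yields a barrier that comes to 30.5 kcal/mol above the reactant at its lowest located minimum, in free energy (low modes after Grimme, 1 atm) at ωB97M-V/def2-TZVP//B3LYP-D3(BJ)/def2-SVP in the gas phase.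

A standard state for the free energy of a dissolved species is the fixed reference concentration at which that species is counted. On this concentration scale the step has a barrier that comes to 30.5 kcal/mol above the reactant at its lowest located minimum, in free energy (harmonic, 1 M) at ωB97M-V/def2-TZVP//B3LYP-D3(BJ)/def2-SVP in the gas phase. The remaining combination gives a barrier that comes to 30.5 kcal/mol above the reactant at its lowest located minimum, in free energy (low modes after Grimme, 1 M) at ωB97M-V/def2-TZVP//B3LYP-D3(BJ)/def2-SVP in the gas phase.

Now the structures stay as they are and the method of the energy changes. The barrier in electronic energy above the reactant at its lowest located minimum in the gas phase, always with the saddle point and the minima on both sides as optimised at B3LYP-D3(BJ)/def2-SVP, comes to 29.0 kcal/mol at B3LYP-D3(BJ)/def2-SVP, 29.2 kcal/mol at B3LYP/6-31G(d), 30.3 kcal/mol at PBE0-D3(BJ)/def2-TZVP, 33.0 kcal/mol at ωB97X-D/def2-TZVP and 32.4 kcal/mol at ωB97M-V/def2-TZVP. Taken one at a time, going from B3LYP-D3(BJ)/def2-SVP to B3LYP/6-31G(d)//B3LYP-D3(BJ)/def2-SVP, in electronic energy in the gas phase, moves the barrier, counted from the reactant at its lowest located minimum, by 0.2 kcal/mol: the two values count as about the same. In the next comparison, going from B3LYP-D3(BJ)/def2-SVP to PBE0-D3(BJ)/def2-TZVP//B3LYP-D3(BJ)/def2-SVP, in electronic energy in the gas phase, raises the barrier, counted from the reactant at its lowest located minimum, by 1.3 kcal/mol. In the last one, going from B3LYP-D3(BJ)/def2-SVP to ωB97X-D/def2-TZVP//B3LYP-D3(BJ)/def2-SVP, in electronic energy in the gas phase, raises the barrier, counted from the reactant at its lowest located minimum, by 4.0 kcal/mol.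

Continuum media come at the end, one solvent at a time, each under two models. For the first solvent, going from the gas phase to a conductor-like polarizable continuum model of toluene at B3LYP-D3(BJ)/def2-SVP, in electronic energy, moves the barrier, counted from the reactant at its lowest located minimum, by 1.0 kcal/mol: the two values count as about the same, and going from the gas phase to the SMD (solvation model based on density) continuum model of toluene at B3LYP-D3(BJ)/def2-SVP, in electronic energy, raises the barrier, counted from the reactant at its lowest located minimum, by 1.3 kcal/mol. For the second solvent, going from the gas phase to a conductor-like polarizable continuum model of acetonitrile at B3LYP-D3(BJ)/def2-SVP, in electronic energy, raises the barrier, counted from the reactant at its lowest located minimum, by 1.8 kcal/mol, and going from the gas phase to the SMD (solvation model based on density) continuum model of acetonitrile at B3LYP-D3(BJ)/def2-SVP, in electronic energy, raises the barrier, counted from the reactant at its lowest located minimum, by 2.0 kcal/mol.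

The path ends at the open-chain product. The step has a reaction energy of 2.1 kcal/mol between the minima at the two ends of the path, in electronic energy at B3LYP-D3(BJ)/def2-SVP in the gas phase. It also has a reaction energy of 4.4 kcal/mol between the minima at the two ends of the path, in electronic energy at ωB97M-V/def2-TZVP//B3LYP-D3(BJ)/def2-SVP in the gas phase.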